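A: Start from the drawing, `C[C:9](=[CH2:4])[O:8][CH2:5]/[CH:1]=[CH:7]/C`. C9 carries a methyl group, the methylene C4 and the oxygen O8. O8 is joined to the methylene C5, C5 to C1, and C1 to C7, which carries the other methyl group.

B: So the six atoms C4, C9, O8, C5, C1 and C7 make a chain with C4 and C7 at its ends. What has to change?

A: C4-C7 forms and O8-C5 breaks. C9-O8 rises to a double bond and so does C5-C1. C4-C9 drops to a single bond, and C1-C7 drops to a single bond as well. The product is `C[C:9]([CH2:4][C@@H:7](C)[CH:1]=[CH2:5])=[O:8]`, a ketone with a terminal vinyl group and a stereocentre at C7.

B: Where is the fork, if the bonds are the same?

A: In the shape of the ring of six reacting atoms at the transition state. One path goes by the name boat, the other by the name chair, and both end at the same product structure.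

B: What would one say from the structures alone?

A: The forecaster reasoned that a six-membered cyclic transition state of this kind should be at its best when staggered and chair-like. It thought that a boat would eclipse the two partial pi systems and would cost overlap where the two end carbons approach. The forecaster judged that the substitution is light, with nothing that would lock in a boat or push a group axial in the chair. The forecaster expected that the chair path would have the lower barrier, with a gap that should fall near the middle of the range it thought usual for simple acyclic ethers of this type.

B: Then set the convention and give the verdict.

A: For what follows, energies are given in electronic energy at ωB97M-V/def2-TZVP//B3LYP-D3(BJ)/def2-SVP in the gas phase, unless something else is named, and a barrier is counted from the reactant at its lowest located minimum. The blind forecast that the chair path would have the lower barrier holds: the barrier in electronic energy above the reactant at its lowest located minimum at ωB97M-V/def2-TZVP//B3LYP-D3(BJ)/def2-SVP in the gas phase on the chair path, 32.5 kcal/mol, is lower than that on the boat path, 35.9 kcal/mol.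

B: And the size of the difference?

A: As to the gap, the blind forecast of 6.0 kcal/mol for the gap by which the chair path would lie below the other, both barriers taken in electronic energy above the reactant at its lowest located minimum at ωB97M-V/def2-TZVP//B3LYP-D3(BJ)/def2-SVP in the gas phase, came out 2.6 kcal/mol too large.

B: State the difference itself, from the common zero.

A: In the calculation, the barrier in electronic energy above the reactant at its lowest located minimum at ωB97M-V/def2-TZVP//B3LYP-D3(BJ)/def2-SVP in the gas phase of the boat path lies 3.4 kcal/mol above that of the chair path. The outcome of that comparison is that the chair path is favoured over the boat path, of the paths computed.

B: Both paths end at one product. Does the reaction energy separate them?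

A: On that count, the reaction energy in electronic energy between the separate, relaxed molecules of the two sides at ωB97M-V/def2-TZVP//B3LYP-D3(BJ)/def2-SVP in the gas phase on the chair path, -18.2 kcal/mol, and that on the boat path, -18.2 kcal/mol, are about the same.

B: Then look at the saddle points themselves. How is the progress of a bond counted?

A: A word on the scale: bond orders are Wiberg bond orders in the IAO basis, at B3LYP-D3(BJ)/def2-SVP. Along the coordinate, the transition state is central in both paths.

B: Which of the two sigma bonds has moved further in the boat?

A: The computed orders say that O8-C5 is further along than C4-C7 at the boat transition state.

B: And in the chair?

A: There, at the chair transition state, C4-C7 is less advanced than O8-C5.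

B: Do the shares of change differ between the shapes?

A: Set side by side, the two paths are about the same in the mean share of their change in bond order that the two forming and breaking bonds have made, the share of its change in bond order that C4-C7 has made and the share of its change in bond order that O8-C5 has made, all at the transition state.

B: What does set them apart at the transition state?

A: One measure that spans all the changing bonds: the synchronicity at the chair transition state, 0.74, is larger than that at the boat transition state, 0.67.

B: Last, the barriers at the level of the geometries.

A: With the optimised structures taken at their own level, the barrier in electronic energy above the reactant at its lowest located minimum at B3LYP-D3(BJ)/def2-SVP in the gas phase on the boat path, 30.3 kcal/mol, is higher than that on the chair path, 27.7 kcal/mol.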